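The groups at the reacting atoms can be read straight from the drawing: `C/[CH:3]=[CH:5]/CCC/[CH:7]=[C:4](\C(F)(F)F)[CH:9]=[CH2:1]>>C[C@H:3]1[CH2:1][CH:9]=[C:4](C(F)(F)F)[C@H:7]2CCC[C@@H:5]21`. As drawn, from left to right, this step is an intramolecular Diels-Alder reaction.

One open chain carries both reacting units. At one end stands the diene, C1, C9, C4 and C7. C1 is a methylene end, C9 bears one hydrogen, C4 bears the trifluoromethyl group, and C7 bears one hydrogen and the tether. At the other end stands the alkene, C3 and C5. C3 bears a methyl group and one hydrogen, and C5 bears one hydrogen and the tether. The tether is three methylene groups in a row, and it links C5 to C7. The trifluoromethyl group thus sits on an inner carbon of the diene, next to C7, while the methyl group sits directly on a reacting alkene carbon.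

Two new bonds form. C1-C3 forms between the methylene end of the diene and the methyl-bearing carbon of the alkene. C7-C5 forms between the two carbons that carry the tether. C3-C5 drops to a single bond. C1-C9 drops to a single bond, C4-C7 drops to a single bond, and C9-C4 rises to a double bond.

What is new in the product, `C[C@H:3]1[CH2:1][CH:9]=[C:4](C(F)(F)F)[C@H:7]2CCC[C@@H:5]21`, is a six-membered ring fused along C7-C5 to a five-membered ring that holds the three methylene groups. The trifluoromethyl group stays on C4, now on the ring double bond to C9, and the methyl group stays on C3. C3, C5 and C7 are stereocentres as drawn, and C5 and C7 each keep one hydrogen at the ring fusion.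

Counted from the reactant at its lowest located minimum; in this class one molecule passes through the saddle point; all at B3LYP-D3(BJ)/def2-SVP in the gas phase, the geometries and harmonic frequencies too. Zero-point energy is what a molecule's vibrations keep at absolute zero; a barrier takes in its change from starting point to saddle point. A correction of +0.7 kcal/mol leads from 20.2 kcal/mol in electronic energy to 20.9 kcal/mol with zero-point energy. 338 reactions of the class are counted: their median correction is +0.8 kcal/mol, and four of five run from +0.4 kcal/mol to +1.1 kcal/mol. A margin of 0.4 kcal/mol around the electronic barrier plus 0.8 kcal/mol took in at least four in five of these reactions: keep it for a further reaction. 20.2 kcal/mol plus 0.8 kcal/mol makes 21.0 kcal/mol; computed: 20.9 kcal/mol; the gap, 0.1 kcal/mol, lies inside the margin.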